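The forecaster could see the two drawn structures, the bonds that change, and the method that would be applied. It saw no energy, no distance and no bond order from the calculation.

The starting material is `[H]/N=[C:7]1\[CH:6]=[N:2][N:4]1C`, a ring of four atoms made of C7, C6, N2 and N4. N4 carries a methyl group, and C7 carries a double bond to a nitrogen outside the ring. The product is the open chain `C/[N:4]=[N:2]/[CH:6]=[C:7]=N`. Reading one drawing against the other, N4-C7 breaks and nothing new is joined. C6-N2 drops to a single bond. N2-N4 rises to a double bond, and C6-C7 rises to a double bond as well, so C7 ends up with a double bond on either side.

The forecaster reasoned that the motion would be essentially a stretch of the one breaking bond, with a twist as the ring unfolds. It expected a strong push toward the product from the opening of the small ring, from the longer conjugated chain, and from the change of a nitrogen-nitrogen single bond into a double bond. The forecaster thought the outside imine on C7 and the lone pair on N4 would both help the bond to let go. On that reasoning the barrier should come out below that of an all-carbon ring of the same size, yet the forecaster held that a real activation would still be needed. The forecaster assumed a strongly downhill step and therefore expected an early transition state. The breaking bond should then be only moderately stretched there, with the new double bonds only partly developed.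

Now the calculation, geometry to begin with. As for the course of the opening, the path runs in one stage. The calculation gives an N4-C7 distance of 1.44 Å at the reactant end of the path and then an N4-C7 distance of 1.98 Å at the transition state. For what follows, charges are IAO charges and bond orders are Wiberg bond orders in the IAO basis, at B3LYP-D3(BJ)/def2-SVP. At the saddle point the calculation finds an N4-C7 bond order of 0.47 at the transition state, and N4-C7 has covered 58% of the way to its product bond order. The other three ring bonds show a C6-C7 bond order of 1.28, a C6-N2 bond order of 1.39 and an N2-N4 bond order of 1.49. The charges at the two ends of the breaking bond are the next thing to look at. The calculation puts 0.24 e on C7 at the reactant end of the path and -0.14 e on N4. At the saddle point it puts 0.25 e on C7 at the transition state and -0.15 e on N4.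

How high is the climb? On conventions: the level is M06-2X/def2-TZVP//B3LYP-D3(BJ)/def2-SVP in the gas phase and the energies are given in electronic energy, unless something else is named; a barrier is counted from the minimum at the reactant end of the path. The calculation gives a barrier of 28.1 kcal/mol in electronic energy above the minimum at the reactant end of the path at M06-2X/def2-TZVP//B3LYP-D3(BJ)/def2-SVP in the gas phase. A look across methods is worth having, and on this one geometry the barrier in electronic energy above the minimum at the reactant end of the path in the gas phase comes to 23.2 kcal/mol at B3LYP-D3(BJ)/def2-SVP, 28.2 kcal/mol at ωB97M-V/def2-TZVP and 28.1 kcal/mol at M06-2X/def2-TZVP. For the balance between ring and chain the calculation gives a reaction energy of 1.1 kcal/mol in electronic energy between the minima at the two ends of the path at M06-2X/def2-TZVP//B3LYP-D3(BJ)/def2-SVP in the gas phase. At this level the step is slightly uphill between those minima, so the forecaster's assumption of a strongly downhill step does not hold.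

That leaves the three items on which the forecaster committed itself. On the stretch of the breaking bond: the blind forecast of 2.05 Å for N4-C7 at the transition state came out 0.07 Å too long, which counts as a hit. On the place of the saddle point along the path: the blind forecast that the transition state would be early does not hold: the saddle point is central. On the height of the climb: the blind forecast of 24.0 kcal/mol for the barrier in electronic energy above the minimum at the reactant end of the path at M06-2X/def2-TZVP//B3LYP-D3(BJ)/def2-SVP in the gas phase came out 4.1 kcal/mol too low.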